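`C[C@@H:9]1[C:8](=[O:6])[CH2:3][CH:2]=[C:1]1c1ccccc1F>>C/[CH:9]=[C:1](/c1ccccc1F)[CH:2]=[CH2:3].[C-:8]#[O+:6]`

`C[Si](C)(C)C[C:1]1=[CH:2][CH2:3][C:8](=[O:6])[C@@H:9]1C>>C[Si](C)(C)C/[C:1](=[CH:9]/C)[CH:2]=[CH2:3].[C-:8]#[O+:6]`

One class holds both reactions shown: taken from left to right as drawn, either one is a cheletropic loss of carbon monoxide from a cyclic ketone to a diene.

The 2-fluorophenyl member and the (trimethylsilyl)methyl member share one frame on the left-hand side: a five-membered ring of C1, C2, C3, C8 and C9, with the ketone carbonyl at C8, a methyl group on C9, a methylene at C3 and a double bond between C1 and C2. On the right-hand side each member has two molecules: carbon monoxide, made up of C8 and O6, and an open-chain diene running C9, C1, C2, C3. Two bonds break, C9-C8 and C3-C8, and the ring is opened. C9-C1 rises to a double bond, C2-C3 rises to a double bond, and C1-C2 drops to a single bond. C8-O6, a double bond on the left, is drawn as a triple bond on the right, with formal charges on C8 and O6. The one group changed between the members stands on C1: 2-fluorophenyl, joined through a ring carbon, in the one, and (trimethylsilyl)methyl, joined through its methylene carbon, in the other. On both sides it sits on an atom whose bonds change. On the left C1 is a ring atom next to C9, which is bonded to C8; on the right C1 is an inner carbon of the diene.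

Reaction energies are ranked with their signs, the more negative being the lower, and not ranked at 1.0 kcal/mol or less apart; neither the kind of energy nor the level changes: each number is an electronic reaction energy at B3LYP-D3(BJ)/def2-SVP; both reaction energies are defined alike: the difference between the separate, relaxed molecules of the two sides, with the left-hand side subtracted; in the solvent model no structure is relaxed again: reactants and products stand as optimised in the gas phase. In the gas phase the reaction energy of the 2-fluorophenyl member is 32.5 kcal/mol and that of the (trimethylsilyl)methyl member 30.7 kcal/mol: a difference of 1.8 kcal/mol, and the (trimethylsilyl)methyl member lies lower. The reaction energies in a conductor-like polarizable continuum model of toluene are 33.5 kcal/mol (the 2-fluorophenyl member) and 31.9 kcal/mol (the (trimethylsilyl)methyl member): a difference of 1.6 kcal/mol, and the (trimethylsilyl)methyl member lies lower. Run the (trimethylsilyl)methyl member's reaction forwards and the 2-fluorophenyl member's backwards, on paper: the energy of that exchange is the (trimethylsilyl)methyl member's reaction energy less the 2-fluorophenyl member's. From the gas phase to the conductor-like model of toluene, +1.0 kcal/mol is the shift of the 2-fluorophenyl member's reaction energy and +1.2 kcal/mol that of the (trimethylsilyl)methyl member's; the difference between the two changes by 0.2 kcal/mol, from -1.8 kcal/mol to -1.6 kcal/mol. From 264 reactions of this class 320 pairs were formed and counted: a pair's difference changes by a median of 0.2 kcal/mol, against 1.3 kcal/mol for a reaction energy alone, both as sizes; in eight pairs out of ten the change is 0.4 kcal/mol or less; ranking is possible in the gas phase for 192 pairs: in the conductor-like model of toluene the ranking comes out the same in 178, opposite in none, too close to call in 14; this pair is part of that count. For a pair of the class that was not counted, the difference in the conductor-like model of toluene can be put equal to the one in the gas phase, a rule that is off by 0.4 kcal/mol or less eight times out of ten; the ranking is kept in 178 of 192 ranked pairs; for a single reaction energy the median shift is 1.3 kcal/mol, two times the difference's 0.2 kcal/mol or more; the accuracy of the continuum model is not what these counts test. This pair's own difference changes by 0.2 kcal/mol between the two settings, within the rule's 0.4 kcal/mol; in the gas phase as in the conductor-like model of toluene, the lower reaction energy belongs to the (trimethylsilyl)methyl member.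

How often such an estimate holds was counted on some computed cases of the class; for further cases it may hold less often.

On the same geometries the more reliable ωB97M-V/def2-TZVP gives gas-phase reaction energies of +27.3 kcal/mol for the 2-fluorophenyl member and +26.7 kcal/mol for the (trimethylsilyl)methyl member. By those values the two reaction energies are too close to rank. In toluene, by the same solvent shifts as above, they become +28.3 kcal/mol for the 2-fluorophenyl member and +27.9 kcal/mol for the (trimethylsilyl)methyl member, so there the two reaction energies are too close to rank.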